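Start with the two molecules as drawn. `CC(C)[CH:5]=[C:1]=O` is a ketene: C1 is the middle carbon and carries the oxygen, and C5 at the other end holds one hydrogen and an isopropyl group. `COC(=O)OC[CH:6]=[O:4]` is an aldehyde: C6 is the carbonyl carbon and O4 its oxygen. Next to C6 stands a methylene group, and that methylene links through an oxygen to a methyl carbonate. The isopropyl group therefore sits directly on one reacting carbon, and the carbonate arm reaches the other reacting carbon through its methylene.

Lay the two molecules against each other and the changes can be read off. C5-C6 forms and C1-O4 forms, while C5-C1 drops to a single bond and C6-O4 drops to a single bond. The product is a lactone with a four-membered ring. In that ring the isopropyl group and the carbonate arm stand on neighbouring carbons, and the two groups can end up on the same side of the ring or on opposite sides. The bonds are the same on both branches of the fork, and the branches go by the name of the product. The cis lactone path is `CC(C)[CH:5]=[C:1]=O.COC(=O)OC[CH:6]=[O:4]>>COC(=O)OC[C@@H:6]1[C@H:5](C(C)C)[C:1](=O)[O:4]1`, and the trans lactone path is `CC(C)[CH:5]=[C:1]=O.COC(=O)OC[CH:6]=[O:4]>>COC(=O)OC[C@H:6]1[C@H:5](C(C)C)[C:1](=O)[O:4]1`.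

What should one expect from the drawings alone? The forecaster reasoned that the two paths would differ only in how the two groups are arranged. The forecaster pictured a crossed approach, with the aldehyde oxygen coming at the middle ketene carbon and the aldehyde carbon lying over the far end of the ketene. The forecaster reasoned that the isopropyl group would swing away from the incoming aldehyde. The forecaster argued that ring closure would then deliver the two groups on the same side, and that this cis approach would be the roomier one. The forecaster thought that an oxygen of the carbonate arm would attract the ketene on the cis approach. The trans approach was expected to put the methylene arm near the hydrogens of the isopropyl group. The forecaster expected that the cis lactone path would have the lower barrier.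

Barriers are counted from the separated molecules; unless something else is named they are given in electronic energy, in the gas phase, at ωB97M-V/def2-TZVP//B3LYP-D3(BJ)/def2-SVP. The blind forecast that the cis lactone path would have the lower barrier does not hold: the barrier in electronic energy above the separated molecules at ωB97M-V/def2-TZVP//B3LYP-D3(BJ)/def2-SVP in the gas phase on the trans lactone path, 21.4 kcal/mol, and that on the cis lactone path, 21.8 kcal/mol, are about the same. Set side by side, the trans lactone path and the cis lactone path lie too close to name a winner. As a gap, the barrier in electronic energy above the separated molecules at ωB97M-V/def2-TZVP//B3LYP-D3(BJ)/def2-SVP in the gas phase of the cis lactone path and that of the trans lactone path lie 0.4 kcal/mol apart, which counts as about the same.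

What do the two saddle points look like? Bond orders are Wiberg bond orders in the IAO basis, at B3LYP-D3(BJ)/def2-SVP. Start from the new carbon-carbon bond: C5-C6 at the transition state of the trans lactone path, 2.27 Å, is longer than that bond at the transition state of the cis lactone path, 2.18 Å. For the new carbon-oxygen bond, C1-O4 at the transition state of the cis lactone path, 1.92 Å, is longer than that bond at the transition state of the trans lactone path, 1.84 Å.

How do the two new bonds stand against each other on each branch? C5-C6 and C1-O4 are about equally far along at the transition state of the cis lactone path. On the other branch, at the transition state of the trans lactone path, C1-O4 and C5-C6 are about equally far along. And where on the way to the ring do these structures lie? The transition state is early in both paths. The two paths are about the same in the mean share of their change in bond order that the two forming bonds have made and the synchronicity, all at the transition state.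

Now the two products, each set against the starting molecules: the reaction energy in electronic energy between the separate, relaxed molecules of the two sides at ωB97M-V/def2-TZVP//B3LYP-D3(BJ)/def2-SVP in the gas phase on the cis lactone path, -34.7 kcal/mol, is higher than that on the trans lactone path, -37.7 kcal/mol. One more pair of barriers comes from the method that supplied the structures: the barrier in electronic energy above the separated molecules at B3LYP-D3(BJ)/def2-SVP in the gas phase on the trans lactone path, 16.9 kcal/mol, is lower than that on the cis lactone path, 18.0 kcal/mol.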